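Two bonds have to be made in `CO[C:4]1=[CH:8]C[CH:3]=[CH:6]1.C[CH:2]=[O:5]>>CO[C:4]1=[CH:6][C@H:3]2C[C@@H:8]1[O:5][C@@H:2]2C`, C3-C2 and C8-O5, and four others change their order. As drawn, from left to right, this step is a hetero-Diels-Alder reaction of a diene with a heterodienophile.

What are the two molecules? The diene `CO[C:4]1=[CH:8]C[CH:3]=[CH:6]1` is a five-membered carbon ring, a cyclopentadiene. Read its diene carbons in sequence and you get C8, C4, C6, C3, with a double bond C4-C8, a single bond C6-C4 and a double bond C3-C6. The fifth ring atom is an unlabelled methylene carbon that joins C3 to C8. C3, C6 and C8 each bear one hydrogen, and C4, an inner carbon of the diene, carries a methoxy group. The heterodienophile `C[CH:2]=[O:5]` is acetaldehyde. Its double bond is C2-O5, and C2 bears a methyl group and a hydrogen.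

Which end meets which? As drawn, C3 bonds to C2, and C8 bonds to O5. The oxygen therefore goes to the diene end next to the methoxy-bearing carbon.

What breaks? Nothing outright. C2-O5 drops to a single bond. C4-C8 drops to a single bond, and so does C3-C6. C6-C4 rises to a double bond.

Can you see the product now? In `CO[C:4]1=[CH:6][C@H:3]2C[C@@H:8]1[O:5][C@@H:2]2C` there is a new six-membered ring through C3, C6, C4, C8, O5 and C2, and the old methylene carbon bridges C3 and C8 across it. The methoxy group now stands on a double bond to C6, and O5 is an ether oxygen. At the saddle point the reacting atoms form a ring of six atoms, and the shape is exo.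

Counted from the separated molecules: electronic energies, gas phase, geometries from B3LYP-D3(BJ)/def2-SVP throughout. From B3LYP-D3(BJ)/def2-SVP to B3LYP-D3(BJ)/def2-TZVP this step's barrier goes from 21.8 kcal/mol to 25.4 kcal/mol: by +3.6 kcal/mol. In its class, 638 steps computed alike, the same change comes to +3.9 kcal/mol in the median and to between +3.0 kcal/mol and +4.9 kcal/mol in eight of ten: this step lies inside that span. For a next step of this class computed alike: add the class's median to the barrier at B3LYP-D3(BJ)/def2-SVP and allow for 1.0 kcal/mol: so near the sum came to the barrier at B3LYP-D3(BJ)/def2-TZVP in eight of ten or more of these steps. Tried on this step: 25.7 kcal/mol expected, 25.4 kcal/mol found at B3LYP-D3(BJ)/def2-TZVP: off by 0.3 kcal/mol, inside the allowance.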